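`CS[C:6](=[S:4])[O:1][CH2:8][CH2:2]CC#N>>CS[C:6]([SH:4])=[O:1].N#CC[CH:2]=[CH2:8]`

`CNC(=O)[CH2:2][CH2:8][O:1][C:6](SC)=[S:4]>>CNC(=O)[CH:2]=[CH2:8].CS[C:6](=[O:1])[SH:4]`

Taken from left to right as drawn, the one reaction is a Chugaev elimination and so is the other.

Both members share one reacting chain: C6 carries S4 by a double bond and O1 by a single bond, O1 is joined to C8, C8 to C2, and C2 bears H2. In each case the left-hand side is this single molecule, with a methylthio group on C6, and the right-hand side is two molecules. One of them keeps the methylthio group on C6, which now bears O1 by a double bond and S4 by a single bond, with the former H2 on S4; the other is an alkene whose double bond joins C2 and C8. H2-S4 forms, while H2-C2 and C8-O1 break. C2-C8 rises to a double bond, O1-C6 rises to a double bond, and C6-S4 drops to a single bond. The one group that differs stands on C2 on both sides of each reaction. In the cyanomethyl member it is a methylene carrying a cyano group, which places the cyano group one carbon away from C2. In the methylcarbamoyl member it is a carbonyl carbon bound directly to C2, carrying its oxygen and a methylamino group. C2 is itself an atom whose bonds change, and C8 lies next to it.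

The level B3LYP-D3(BJ)/def2-SVP and electronic energy are common to the four reaction energies; right-hand side less left-hand side, taken between the separate, relaxed molecules of the two sides: that is either member's reaction energy; structures are not part of the comparison: reactants and products are the gas-phase ones in both media; which member has the lower, that is the more negative, reaction energy is said only for differences above 1.0 kcal/mol. For the reaction energy in the gas phase the calculation returns 16.0 kcal/mol for the cyanomethyl member and 16.6 kcal/mol for the methylcarbamoyl member: too close to call, the difference being 0.6 kcal/mol. In a conductor-like polarizable continuum model of acetonitrile the cyanomethyl member shows a reaction energy of 15.6 kcal/mol, the methylcarbamoyl member one of 13.7 kcal/mol, so that the methylcarbamoyl member lies 1.9 kcal/mol lower. On paper, the methylcarbamoyl member's reaction forwards and the cyanomethyl member's backwards add up to an exchange, whose energy is the methylcarbamoyl member's reaction energy less the cyanomethyl member's. As the medium changes, the cyanomethyl member's reaction energy shifts by -0.4 kcal/mol, the methylcarbamoyl member's by -2.9 kcal/mol; the difference between the two changes by 2.5 kcal/mol, from +0.6 kcal/mol to -1.9 kcal/mol. Within the class (75 counted pairs from 92 reactions), the median shift of a reaction energy is 0.9 kcal/mol in size, the median change of a difference 0.5 kcal/mol; eight in ten differences change by 1.0 kcal/mol or less; of 61 pairs with a lower member in the gas phase, that member is still the lower in the conductor-like model of acetonitrile in 57, the other one in none, and the call is too close in 4; this pair was itself counted. In the case of one more pair from this class, the difference in the conductor-like model of acetonitrile can be put equal to the one in the gas phase, a rule that is off by 1.0 kcal/mol or less eight times out of ten; in 57 of the 61 ranked pairs the lower member stays the same; the 0.5 kcal/mol of a difference compares with 0.9 kcal/mol for a reaction energy on its own: larger, though not double; agreement between the two settings is counted; the accuracy of the continuum model is a separate matter. Held against that rule, this pair's difference changes by 2.5 kcal/mol, outside the rule's 1.0 kcal/mol; no ranking can be given in the gas phase; in the conductor-like model of acetonitrile the methylcarbamoyl member is the lower.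

How often such an estimate holds was counted on some computed cases of the class; for further cases it may hold less often.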